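Which bonds have to be made and broken in `C1CC([NH2+:3][BH3-:5])C1.COC[CH:7]=[O:4]>>C1CC([NH:3][BH2:5])C1.COC[CH2:7][OH:4]`?

The step drawn here, read from left to right, is a transfer of two hydrogens from an amine borane to a carbonyl group. Two bonds form and two break. H3-O4 and H5-C7 are new on the product side, while H3-N3 and B5-H5 are gone. H5 passes from B5 to C7, and H3 passes from N3 to O4.

On the left stands the amine borane `[BH3-:5][NH2+:3]C1CCC1`. Its N3 carries a formal plus charge, two hydrogens, one of them H3, and a four-membered carbon ring, attached through one ring carbon. Its B5 carries a formal minus charge and three hydrogens, one of them H5. Beside it stands the aldehyde `COC[CH:7]=[O:4]`, where C7 bears one hydrogen and a double bond to O4, and its remaining neighbour is a methylene carbon carrying a methoxy group.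

On the right, `[BH2:5][NH:3]C1CCC1` is the neutral boron-nitrogen product: N3 now bears one hydrogen, B5 bears two, and neither atom has a formal charge. Its partner `COC[CH2:7][OH:4]` is the alcohol. Here C7-O4 drops to a single bond, C7 bears two hydrogens, and O4 bears the former H3.

The energies are electronic, in the gas phase; the geometries come from B3LYP-D3(BJ)/def2-SVP and stay the same at both levels; reaction energies are differences between the separate, relaxed molecules of the two sides. The reaction energy of this step is -28.2 kcal/mol at M06-2X/def2-TZVP, -26.1 kcal/mol at ωB97M-V/def2-TZVP; the shift is +2.1 kcal/mol. Among the 296 steps counted for this class, the shift has its median at +2.3 kcal/mol; +2.0 kcal/mol to +2.7 kcal/mol holds eight of ten; among those counted, this step lies inside that span. With a further step of this class in hand, add 2.3 kcal/mol to the value at M06-2X/def2-TZVP, and the result estimates that step's reaction energy at ωB97M-V/def2-TZVP, allowing 0.4 kcal/mol, as far as that span reaches from the median; the margin tells how well the one level can stand in for the other in this class, not how accurate either is. On this step: -28.2 kcal/mol plus 2.3 kcal/mol gives -25.9 kcal/mol, against -26.1 kcal/mol at ωB97M-V/def2-TZVP; the difference, 0.2 kcal/mol, is inside the margin.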